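In `[CH:1]#[N+:9][NH-:4].Fc1cc(F)cc(C[C:8]#[CH:7])c1>>Fc1cc(F)cc(C[c:8]2[nH:4][n:9][cH:1][cH:7]2)c1`, two bonds have to be made, C1-C7 and N4-C8. Nothing has to be cut through as drawn: every bond of the two reactants is still there in the product, though C1-N9 and C7-C8, drawn as triple bonds on the left, are members of a five-membered ring on the right. The new C1-C7 bond joins the two carbons that bear hydrogen. The new N4-C8 bond joins the nitrogen that bears hydrogen to the carbon that carries the methylene group and, through it, the difluorophenyl ring.

The step drawn here, read from left to right, is a 1,3-dipolar cycloaddition of a nitrile imine to an alkyne.

The saddle point and the minima on both sides were optimised at B3LYP-D3(BJ)/def2-SVP in the gas phase, and at the saddle point the reacting atoms form a ring of five atoms. Every other level discussed here is a single point on those optimised structures. Two questions are open. How high does the saddle point stand, and how much energy separates the two sides of the reaction? And how far do those numbers differ from one level to the next?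

Unless something else is named, barriers are counted from the separated molecules and given in electronic energy, in the gas phase, at B3LYP-D3(BJ)/def2-SVP. On that basis the calculation arrives at a barrier that comes to 4.3 kcal/mol above the separated molecules, in electronic energy at B3LYP-D3(BJ)/def2-SVP in the gas phase. The overall step carries a -110.9 kcal/mol reaction energy between the separate, relaxed molecules of the two sides, in electronic energy at B3LYP-D3(BJ)/def2-SVP in the gas phase.

Consider a change of basis set alone. One single point yields a barrier that comes to 3.0 kcal/mol above the separated molecules, in electronic energy at B3LYP-D3(BJ)/6-31G(d)//B3LYP-D3(BJ)/def2-SVP in the gas phase. For the overall step it yields a -111.9 kcal/mol reaction energy between the separate, relaxed molecules of the two sides, in electronic energy at B3LYP-D3(BJ)/6-31G(d)//B3LYP-D3(BJ)/def2-SVP in the gas phase. Against the starting number, going from B3LYP-D3(BJ)/def2-SVP to B3LYP-D3(BJ)/6-31G(d)//B3LYP-D3(BJ)/def2-SVP, in electronic energy in the gas phase, lowers the barrier, counted from the separated molecules, by 1.3 kcal/mol.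

Does the shift keep its sign with the other basis set? The next single point comes to a barrier that comes to 6.7 kcal/mol above the separated molecules, in electronic energy at B3LYP-D3(BJ)/def2-TZVP//B3LYP-D3(BJ)/def2-SVP in the gas phase. The two sides of the reaction are then separated by a -102.8 kcal/mol reaction energy between the separate, relaxed molecules of the two sides, in electronic energy at B3LYP-D3(BJ)/def2-TZVP//B3LYP-D3(BJ)/def2-SVP in the gas phase. For this pair of levels, going from B3LYP-D3(BJ)/def2-SVP to B3LYP-D3(BJ)/def2-TZVP//B3LYP-D3(BJ)/def2-SVP, in electronic energy in the gas phase, raises the barrier, counted from the separated molecules, by 2.4 kcal/mol.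

What does a change of functional alone do, with the basis set of the optimisation kept? This single point delivers a barrier that comes to 7.0 kcal/mol above the separated molecules, in electronic energy at ωB97X-D/def2-SVP//B3LYP-D3(BJ)/def2-SVP in the gas phase. The overall step now stands at a -119.6 kcal/mol reaction energy between the separate, relaxed molecules of the two sides, in electronic energy at ωB97X-D/def2-SVP//B3LYP-D3(BJ)/def2-SVP in the gas phase. Set beside the starting number, going from B3LYP-D3(BJ)/def2-SVP to ωB97X-D/def2-SVP//B3LYP-D3(BJ)/def2-SVP, in electronic energy in the gas phase, raises the barrier, counted from the separated molecules, by 2.7 kcal/mol.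

The remaining level changes functional and basis set at once. How large is the shift there? Its single point comes to a barrier that comes to 9.1 kcal/mol above the separated molecules, in electronic energy at M06-2X/def2-TZVP//B3LYP-D3(BJ)/def2-SVP in the gas phase. The overall step carries a -108.3 kcal/mol reaction energy between the separate, relaxed molecules of the two sides, in electronic energy at M06-2X/def2-TZVP//B3LYP-D3(BJ)/def2-SVP in the gas phase. For this last pair, going from B3LYP-D3(BJ)/def2-SVP to M06-2X/def2-TZVP//B3LYP-D3(BJ)/def2-SVP, in electronic energy in the gas phase, raises the barrier, counted from the separated molecules, by 4.8 kcal/mol.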